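`[H]/N=C(\C[CH2:7]C)[C:1](=O)[OH:9]`

Four atoms form the ring in which the bonds change at the saddle point: C1, C7, H7 and O9. The reactant `[H]/N=C(\C[CH2:7]C)[C:1](=O)[OH:9]` carries a carboxylic acid group at C1, whose hydroxyl oxygen is O9, and a propyl chain on the imine carbon next to it. C7 is the middle carbon of that chain and bears H7. In the same step C7-C1 forms and O9-H7 forms, while C7-H7 breaks and C1-O9 breaks. C7 is joined to C1, so a carbocycle closes that holds C1, the imine carbon, the methylene carbon and C7; the products are the ketone `[H]/N=C1\CC(C)C1=O` and water, `O`.

The saddle point and the minima on both sides of it were optimised at B3LYP-D3(BJ)/def2-SVP in the gas phase, and every other level enters as a single point on those structures. Two questions are open. How high is the barrier of this step at each of the levels? How does the energy of the product side compare with that of the reactant side? For what follows, energies are given in electronic energy at B3LYP-D3(BJ)/def2-SVP in the gas phase, unless something else is named, and a barrier is counted from the minimum at the reactant end of the path.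

For the barrier, keeping the structures of the saddle point and of the minima on both sides as B3LYP-D3(BJ)/def2-SVP gave them, the barrier in electronic energy above the minimum at the reactant end of the path in the gas phase is 87.3 kcal/mol at B3LYP-D3(BJ)/def2-SVP, 88.4 kcal/mol at B3LYP/def2-SVP, 90.6 kcal/mol at M06-2X/def2-TZVP and 88.8 kcal/mol at ωB97M-V/def2-TZVP.

The reaction energies form a second set. At the level of the optimisation the computation yields a reaction energy in electronic energy between the minima at the two ends of the path at B3LYP-D3(BJ)/def2-SVP in the gas phase that comes to 32.6 kcal/mol. With the dispersion term left out there is a reaction energy in electronic energy between the minima at the two ends of the path at B3LYP/def2-SVP//B3LYP-D3(BJ)/def2-SVP in the gas phase that comes to 32.5 kcal/mol. The next single point leads to a reaction energy in electronic energy between the minima at the two ends of the path at M06-2X/def2-TZVP//B3LYP-D3(BJ)/def2-SVP in the gas phase that comes to 30.6 kcal/mol. The remaining one has a reaction energy in electronic energy between the minima at the two ends of the path at ωB97M-V/def2-TZVP//B3LYP-D3(BJ)/def2-SVP in the gas phase that comes to 29.2 kcal/mol.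

The shifts against the level of the optimisation come in the same order of levels. As for the dispersion term, at B3LYP-D3(BJ)/def2-SVP, in electronic energy, the D3(BJ) dispersion term lowers the barrier, counted from the minimum at the reactant end of the path, by 1.1 kcal/mol. In electronic energy in the gas phase, the change from B3LYP-D3(BJ)/def2-SVP to M06-2X/def2-TZVP//B3LYP-D3(BJ)/def2-SVP raises the barrier, counted from the minimum at the reactant end of the path, by 3.3 kcal/mol. In electronic energy in the gas phase, the change from B3LYP-D3(BJ)/def2-SVP to ωB97M-V/def2-TZVP//B3LYP-D3(BJ)/def2-SVP raises the barrier, counted from the minimum at the reactant end of the path, by 1.5 kcal/mol.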